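`Cl[C:9](=[CH2:5])[CH:1]=[O:2].C1C[CH:4]=[CH:7]1>>Cl[C:9]1=[CH:1][O:2][C@@H:4]2CC[C@@H:7]2[CH2:5]1`

`CC[C:9](=[CH2:5])[CH:1]=[O:2].C1C[CH:4]=[CH:7]1>>CC[C:9]1=[CH:1][O:2][C@@H:4]2CC[C@@H:7]2[CH2:5]1`

Taken from left to right as drawn, each of the two reactions is a hetero-Diels-Alder reaction of a heterodiene with an alkene.

Same in both members: the left-hand side holds two separate molecules, and one of them is cyclobutene, with its ring double bond C7-C4. The other is an open chain of four atoms, C5, C9, C1 and O2, with double bonds at C5-C9 and C1-O2. The right-hand side is a single molecule of two fused rings: a six-membered ring of O2, C1, C9, C5, C7 and C4, sharing C7-C4 with the four-membered ring of cyclobutene. Two bonds appear on the right that the left-hand side lacks: C5-C7 and O2-C4 form, each tying one end of the chain to a carbon of cyclobutene. C1-O2, C5-C9 and C7-C4 each drop to a single bond, and C9-C1 rises to a double bond. The one group that changes stands on C9: a chlorine atom in the chloro member, an ethyl group in the ethyl member. On the left-hand side, C9 carries it as an inner chain carbon, double-bonded to C5. On the right-hand side, C9 carries it as a ring carbon, double-bonded to C1. The group therefore sits directly on an atom whose bonds change, and next to C5, one end of the new bond C5-C7. From O2-C4 it is further off, with C1 between C9 and O2.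

What is compared throughout is the electronic reaction energy at B3LYP-D3(BJ)/def2-SVP; one definition serves both members: right-hand side less left-hand side, taken between the separate, relaxed molecules of the two sides; structures are not part of the comparison: reactants and products are the gas-phase ones in both media; which member has the lower, that is the more negative, reaction energy is said only for differences above 1.0 kcal/mol.

Taken in the gas phase, the reaction energy is -38.0 kcal/mol in the chloro member's case and -34.5 kcal/mol in the ethyl member's; the two differ by 3.5 kcal/mol, with the chloro member the lower.

In a conductor-like polarizable continuum model of acetonitrile the chloro member shows a reaction energy of -36.7 kcal/mol, the ethyl member one of -32.2 kcal/mol; the difference comes to 4.5 kcal/mol, and the lower value belongs to the chloro member.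

The difference, the ethyl member's reaction energy less the chloro member's, is itself a reaction energy: that of a formal exchange, the ethyl member's reaction run forwards and the chloro member's run backwards.

The shifts from the gas phase to the conductor-like model of acetonitrile are +1.3 kcal/mol (the chloro member) and +2.3 kcal/mol (the ethyl member); that takes the difference from +3.5 kcal/mol to +4.5 kcal/mol: a change of 1.0 kcal/mol.

Within the class (112 counted pairs from 141 reactions), this change of medium shifts a reaction energy by 2.4 kcal/mol and the difference within a pair by 0.6 kcal/mol, median sizes; in eight pairs out of ten the difference changes by at most 1.3 kcal/mol; 76 pairs can be ranked in the gas phase, and in the conductor-like model of acetonitrile the ranking is unchanged in 73, reversed in none and lost, as too close, in 3; the pairs counted for the class include this pair.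

On a further pair from this class, no correction is applied: the difference in the gas phase is taken over in the conductor-like model of acetonitrile, and eight times out of ten that misses by 1.3 kcal/mol or less; of the 76 ranked pairs the ranking survives in 73; a difference changes by 0.6 kcal/mol in the median, a reaction energy on its own shifts by 2.4 kcal/mol: at least twice as much; what is measured is the change of medium, not the error of the continuum model.

This pair: a change of 1.0 kcal/mol in the difference, within the 1.3 kcal/mol that covers eight pairs in ten; the ranking is the same both times: the chloro member lies lower in the gas phase and in the conductor-like model of acetonitrile.

How often such an estimate holds was counted on some computed cases of the class; for further cases it may hold less often.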